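`CC(C)(C)[C:6](=[CH2:8])[CH-:4][N+:5]#[C:3]C`

Two hydrogens sit on C8 and a methyl group on C3, while a tert-butyl group sits on C6, next to C8, and a single hydrogen on C4, in the reaction as drawn: `CC(C)(C)[C:6](=[CH2:8])[CH-:4][N+:5]#[C:3]C>>CC(C)(C)[C:6]1=[CH:4][N:5]=[C:3](C)[CH2:8]1`. As drawn, from left to right, this step is a 1,5-electrocyclisation of a C-vinyl nitrile ylide.

The reactant `[CH2:8]=[C:6]([CH-:4][N+:5]#[C:3]C)C(C)(C)C` is an open-chain molecule with C8, C6, C4, N5 and C3 in that order along its chain, a formal negative charge on C4 and a formal positive charge on N5; it is neutral overall. The product `C[C:3]1=[N:5][CH:4]=[C:6](C(C)(C)C)[CH2:8]1` carries no formal charge and is a five-membered ring with one nitrogen atom. The new bond joins the two ends of the reactant's chain, the methylene carbon C8 of the vinyl part and the nitrile carbon C3 of the ylide part: C3-C8 forms and closes the ring. No bond breaks as drawn. C6-C8 is drawn double in the reactant and drops to a single bond. C4-C6 is drawn single in the reactant and rises to a double bond. C3-N5, drawn triple in the reactant, is the ring's carbon-nitrogen double bond in the product, and C8 is the ring's one saturated atom.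

Throughout this class one molecule becomes another; the two reaction energies told here are taken between the reactant and the product, each at its lowest located minimum, as the product side's energy less the reactant side's; everything here is at B3LYP-D3(BJ)/def2-SVP in the gas phase, the geometries and harmonic frequencies too; free energies are for ideal gases at 298.15 K, each species at 1 atm. This step has an electronic reaction energy of -43.9 kcal/mol; in free energy it stands at -40.8 kcal/mol: a correction of +3.1 kcal/mol. Of this correction +1.0 kcal/mol is zero-point energy and thermal enthalpy and +2.1 kcal/mol the entropy term. Leaving the class aside and counting all 14,077 computed steps in which one molecule becomes another, none larger than 26 non-hydrogen atoms, 0.0 kcal/mol is the median correction, and from -1.7 kcal/mol to +2.8 kcal/mol lie four in five; for any such step of a class not counted here the electronic reaction energy stands as the estimate; margin 2.8 kcal/mol. In this one class 99 steps are counted: median correction +3.4 kcal/mol, four fifths of them between +2.6 kcal/mol and +4.0 kcal/mol; this step lies inside that range. Knowing the class sharpens the estimate: add 3.4 kcal/mol to the electronic reaction energy of a further step to reach the one in free energy, margin 0.8 kcal/mol, as far as that range reaches from the median; neither margin says how accurate a reaction energy is at this level: each measures the spread of the correction. Worked on this step, the rule by the count of molecules keeps -43.9 kcal/mol; computed: -40.8 kcal/mol; 3.1 kcal/mol apart, outside the count's margin of 2.8 kcal/mol. The class's rule on this step: -43.9 kcal/mol plus 3.4 kcal/mol gives -40.5 kcal/mol, 0.3 kcal/mol from the computed -40.8 kcal/mol, inside the class's margin of 0.8 kcal/mol; here the class's rule comes nearer. On the same geometries the more reliable ωB97M-V/def2-TZVP gives this step an electronic reaction energy of -52.4 kcal/mol.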